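`O=C(c1cccc([C:8]#[N+:3][S-:7])c1)C(F)(F)F.[CH2:4]=[CH2:5]`

Both reactions use the same alkene, `C=C`, and the same reacting unit on a benzene ring: C8 triple-bonded to N3, and N3 bonded to S7. I write the step out once: `O=C(c1cccc([C:8]#[N+:3][S-:7])c1)C(F)(F)F.[CH2:4]=[CH2:5]>>O=C(c1cccc([C:8]2=[N:3][S:7][CH2:5][CH2:4]2)c1)C(F)(F)F`. I read the bonds off it. C8-C4 forms. S7-C5 forms. C4-C5 drops to a single bond. C8-N3 is drawn triple on the left and double on the right. The product carries a five-membered ring.

Now the one change. The second substituent on the benzene ring is trifluoroacetyl in one member and ethyl in the other: `O=C(c1cccc([C:8]#[N+:3][S-:7])c1)C(F)(F)F` against `CCc1cccc([C:8]#[N+:3][S-:7])c1`. That group stands meta to the ring carbon that carries C8. It sits on no atom that gains or loses a bond, and on no neighbour of one. It is further off.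

I have two questions. What happens to the barrier when one group replaces the other? And what does the transition state look like in each member?

I take the barrier and need energies for it. Unless something else is named, an energy here is an electronic energy at ωB97M-V/def2-TZVP on geometries from B3LYP-D3(BJ)/def2-SVP in the gas phase, and a barrier is counted from the separated molecules. Going through the pair, from the trifluoroacetyl member to the ethyl member the barrier in electronic energy above the separated molecules at ωB97M-V/def2-TZVP//B3LYP-D3(BJ)/def2-SVP in the gas phase goes up by 1.4 kcal/mol, from 6.9 kcal/mol to 8.3 kcal/mol. I note that pair and move to the structures at the saddle point.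

C8 is attached to the ring that carries the changed group. I look at C8-C4, then at S7-C5. How long is each one, how far has each come, and how evenly do they change? By bond order is meant the Wiberg bond order in the IAO basis, at B3LYP-D3(BJ)/def2-SVP. I place the saddle point on the path: the transition state is early in both members. For the two new bonds, the two members are about the same in the C8-C4 distance, the S7-C5 distance, the mean share of their change in bond order that the two forming bonds have made and the synchronicity, all at the transition state.

Next, where does the step end? Both members close the same ring, and I compare the two products with their starting molecules. The reaction energy in electronic energy between the separate, relaxed molecules of the two sides at ωB97M-V/def2-TZVP//B3LYP-D3(BJ)/def2-SVP in the gas phase for the ethyl member, -52.6 kcal/mol, is higher than that for the trifluoroacetyl member, -55.8 kcal/mol.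

One more look at the barrier, on the geometries themselves. The barrier in electronic energy above the separated molecules at B3LYP-D3(BJ)/def2-SVP in the gas phase for the ethyl member, 4.0 kcal/mol, is higher than that for the trifluoroacetyl member, 2.6 kcal/mol.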